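In `COC(=O)[CH:5]=[N+:4]=[N-:8].O=C(C(F)(F)F)[C:3]1=[CH:9]CCC1>>COC(=O)[C@@H:5]1[N:4]=[N:8][C@H:9]2CCC[C@@:3]12C(=O)C(F)(F)F`, C5 of the diazo compound carries a hydrogen and the methyl ester group, and it is joined to N4, with N8 at the end of the chain. On the other partner, C3 carries the trifluoroacetyl group and sits in a five-membered carbon ring, double-bonded to C9, which carries a hydrogen. Two bonds form, C5-C3 and N8-C9. C3-C9 drops to a single bond, and so does C5-N4. The new ring of the product holds five atoms: C5, N4, N8, C9 and C3.

The step drawn here, read from left to right, is a 1,3-dipolar cycloaddition of a diazo compound to an alkene.

The forecaster reasoned that both partners were poor in electrons. It expected a limited orbital match from that pairing. The forecaster expected the quaternary centre at C3 to make the saddle point higher in energy. For the whole step, the forecaster reasoned that turning two pi bonds into two sigma bonds should release energy. The forecaster judged that the fused bicyclic system and the lost conjugation at C3 would reduce that gain.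

How high is the climb? Unless something else is named, an energy here is an electronic energy at ωB97M-V/def2-TZVP on geometries from B3LYP-D3(BJ)/def2-SVP in the gas phase and a barrier is counted from the separated molecules. Counted this way, the step needs a 17.3 kcal/mol barrier at ωB97M-V/def2-TZVP//B3LYP-D3(BJ)/def2-SVP in the gas phase, in electronic energy, above the separated molecules. The blind forecast of 24.0 kcal/mol for the barrier in electronic energy above the separated molecules at ωB97M-V/def2-TZVP//B3LYP-D3(BJ)/def2-SVP in the gas phase lies 6.7 kcal/mol over the calculated value.

Now the kind of energy. With the zero-point correction in, the calculation has an 18.8 kcal/mol barrier at ωB97M-V/def2-TZVP//B3LYP-D3(BJ)/def2-SVP in the gas phase, in electronic energy with zero-point energy, above the separated molecules. Enthalpy comes next, with an 18.1 kcal/mol barrier at ωB97M-V/def2-TZVP//B3LYP-D3(BJ)/def2-SVP in the gas phase, in enthalpy, above the separated molecules. Then the chemist meets free energy, with a 33.3 kcal/mol barrier at ωB97M-V/def2-TZVP//B3LYP-D3(BJ)/def2-SVP in the gas phase, in free energy (harmonic, 1 atm), above the separated molecules. Grimme's treatment of low modes gives each vibration an entropy between that of a harmonic oscillator and that of a free rotor, closer to the rotor the softer the vibration, while zero-point energy and enthalpy stay harmonic. That treatment brings a 33.8 kcal/mol barrier at ωB97M-V/def2-TZVP//B3LYP-D3(BJ)/def2-SVP in the gas phase, in free energy (low modes after Grimme, 1 atm), above the separated molecules. The standard state comes last, with a 31.4 kcal/mol barrier at ωB97M-V/def2-TZVP//B3LYP-D3(BJ)/def2-SVP in the gas phase, in free energy (harmonic, 1 M), above the separated molecules and a 31.9 kcal/mol barrier at ωB97M-V/def2-TZVP//B3LYP-D3(BJ)/def2-SVP in the gas phase, in free energy (low modes after Grimme, 1 M), above the separated molecules.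

Where does the count start? The two partners can also sit together as a complex, and from there the step needs a 22.1 kcal/mol barrier at ωB97M-V/def2-TZVP//B3LYP-D3(BJ)/def2-SVP in the gas phase, in electronic energy, above the complex of the two partners. In free energy, the same complex gives a 25.9 kcal/mol barrier at ωB97M-V/def2-TZVP//B3LYP-D3(BJ)/def2-SVP in the gas phase, in free energy (harmonic, 1 M), above the complex of the two partners. Counted from the complex of the two partners the barrier in electronic energy at B3LYP-D3(BJ)/def2-SVP in the gas phase is 8.4 kcal/mol higher than counted from the separated molecules. The depth of the complex is no sharp number here: in a double-zeta basis close partners borrow each other's basis functions, and that lowers both the complex and the transition state by a few kcal/mol against the separated molecules.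

Now to where the step leads. The step carries a reaction energy of -16.3 kcal/mol at B3LYP-D3(BJ)/def2-SVP in the gas phase, in electronic energy, between the minima at the two ends of the path. The path shows a reaction energy of -24.9 kcal/mol at ωB97M-V/def2-TZVP//B3LYP-D3(BJ)/def2-SVP in the gas phase, in electronic energy, between the minima at the two ends of the path. The calculation reports a reaction energy of -30.9 kcal/mol at ωB97M-V/def2-TZVP//B3LYP-D3(BJ)/def2-SVP in the gas phase, in electronic energy, between the separate, relaxed molecules of the two sides. The blind forecast of -28.0 kcal/mol for the reaction energy in electronic energy between the separate, relaxed molecules of the two sides at ωB97M-V/def2-TZVP//B3LYP-D3(BJ)/def2-SVP in the gas phase lies 2.9 kcal/mol over the calculated value.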